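What exactly changes, bond by bond, in the ring of `C[C@H]1C=C(Cl)CN=N1`?

Start from the groups on the reacting atoms, reading them off the step as drawn: `C[C@H:2]1[CH:1]=[C:5](Cl)[CH2:4][N:6]=[N:3]1>>C/[CH:2]=[CH:1]/[C:5](Cl)=[CH2:4].[N:6]#[N:3]`. The step drawn here, read from left to right, is a retro-Diels-Alder loss of dinitrogen from a 3,6-dihydropyridazine to a diene.

The reactant is a six-membered ring of four carbons and two nitrogens. C2 carries a methyl group and one hydrogen, and it is the stereocentre of the molecule, drawn with a defined configuration. C4 is a methylene carbon carrying two hydrogens. Each of these two saturated carbons holds one ring nitrogen: C2 is bonded to N3 and C4 to N6. N3 and N6 are joined by a double bond, and neither nitrogen carries a substituent. On the other side of the ring, C1 and C5 connect C2 to C4 and are joined by the ring's carbon-carbon double bond. C1 carries one hydrogen, and C5 carries the chlorine, which places the chlorine directly on a reacting atom, next to C4.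

Now the changes. The C2-N3 bond breaks, and the C4-N6 bond breaks in the same step. These are the two bonds lost, and they free the nitrogen pair from the carbon skeleton. N6-N3 rises to a triple bond, and the pair leaves as `N#N`. The four ring carbons remain as an open chain, `[CH2:4]=[C:5](Cl)/[CH:1]=[CH:2]/C`: C2-C1 rises to a double bond, C5-C4 rises to a double bond, and C1-C5 drops to a single bond. C2 now bears its methyl group and one hydrogen on a double bond drawn trans, C4 is a terminal methylene, and the chlorine remains on C5.

B3LYP-D3(BJ)/def2-SVP, gas phase, for energies, geometries and harmonic frequencies alike; in this class one molecule passes through the saddle point, and both barriers count from the reactant at its lowest located minimum. Vibrations keep half a quantum each even at absolute zero: the zero-point energy; its change on the way to the saddle point goes into the barrier. In electronic energy 8.8 kcal/mol, with zero-point energy 7.1 kcal/mol: this reaction's correction comes to -1.7 kcal/mol. Over 337 counted reactions of the class: a median of -1.8 kcal/mol, -2.0 kcal/mol to -1.6 kcal/mol for four in five. A margin of 0.2 kcal/mol around the electronic barrier less 1.8 kcal/mol took in at least four in five of these reactions: keep it for a further reaction. For this reaction the median correction gives 7.0 kcal/mol, the computed barrier 7.1 kcal/mol: a gap of 0.1 kcal/mol, inside the margin.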